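`C[C:1](=[O:7])[C:10](c1ncco1)=[C:6]=[O:2].[CH2:5]=[O:4]>>C[C:1]1=[C:10](c2ncco2)[C:6](=[O:2])[O:4][CH2:5][O:7]1`

`C[C:1](=[O:7])[C:10](c1ccco1)=[C:6]=[O:2].[CH2:5]=[O:4]>>C[C:1]1=[C:10](c2ccco2)[C:6](=[O:2])[O:4][CH2:5][O:7]1`

One class holds both reactions shown: taken from left to right as drawn, either one is a [4+2] cycloaddition of an alpha-oxoketene with a carbonyl compound to a 1,3-dioxin-4-one.

Both reactions have the same small partner, formaldehyde, and the same frame in the larger partner: an acetyl group and a ketene unit joined at one carbon, C10. The left-hand side of the oxazol-2-yl member and of the 2-furyl member therefore holds two separate molecules, and the right-hand side of each holds one. That one molecule contains a six-membered ring of four carbons and two oxygens. The right-hand side has two bonds that the left-hand side lacks: O7-C5 forms between the acetyl oxygen and the formaldehyde carbon, and C6-O4 forms between the ketene carbon and the formaldehyde oxygen. No bond is gone outright. O7-C1, C10-C6 and C5-O4 each drop to a single bond, and C1-C10 rises to a double bond.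

The one changed group stands on C10. The oxazol-2-yl member carries an oxazole ring there, and the 2-furyl member a furan ring. Each ring is bound through a carbon beside its ring oxygen. On that carbon's other side, the oxazol-2-yl group has a ring nitrogen and the 2-furyl group a ring carbon bearing hydrogen. On the left-hand side, C10 lies between C1 and C6 in the open chain; on the right-hand side, it lies between them in the new ring. On both sides the group sits on an atom whose bonds change, next to C6.

The structures of reactants and products were optimised once, in the gas phase, and both media use them; right-hand side less left-hand side, taken between the separate, relaxed molecules of the two sides: that is either member's reaction energy; two reaction energies within 1.0 kcal/mol of each other are too close to call; otherwise the more negative one is named as the lower; neither the kind of energy nor the level changes: each number is an electronic reaction energy at B3LYP-D3(BJ)/def2-SVP.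

The oxazol-2-yl member has a reaction energy of -36.9 kcal/mol in the gas phase, the 2-furyl member one of -39.0 kcal/mol; the two differ by 2.1 kcal/mol, with the 2-furyl member the lower.

For the reaction energy in a conductor-like polarizable continuum model of acetonitrile the calculation returns -37.2 kcal/mol for the oxazol-2-yl member and -37.7 kcal/mol for the 2-furyl member; with a difference of 0.5 kcal/mol no lower member is named.

The difference, the 2-furyl member's reaction energy less the oxazol-2-yl member's, is itself a reaction energy: that of a formal exchange, the 2-furyl member's reaction run forwards and the oxazol-2-yl member's run backwards.

As the medium changes, the oxazol-2-yl member's reaction energy shifts by -0.3 kcal/mol, the 2-furyl member's by +1.3 kcal/mol: the difference goes from -2.1 kcal/mol to -0.5 kcal/mol, a change of 1.6 kcal/mol.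

The count for this class covers 824 pairs built from 468 reactions: one reaction energy shifts by 1.7 kcal/mol and a pair's difference by 0.5 kcal/mol (median sizes); in eight pairs out of ten the difference changes by 1.1 kcal/mol at most; a lower member can be named in the gas phase in 551 pairs: in the conductor-like model of acetonitrile the same member is lower in 502, the other in 1, and the call is too close in 48; this pair is part of that count.

Looking ahead to the next pair of this class, the difference in the gas phase is kept as the estimate in the conductor-like model of acetonitrile, with 1.1 kcal/mol either way covering eight cases out of ten; the ranking is kept in 502 of 551 ranked pairs; one reaction energy alone shifts by 1.7 kcal/mol in the median, at least double the 0.5 kcal/mol of a difference; the 1.1 kcal/mol reflects how the differences scatter, not how accurate the continuum model is.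

Carried over unchanged, this pair's difference would be off by 1.6 kcal/mol, outside the 1.1 kcal/mol allowed; the 2-furyl member lies lower in the gas phase, while in the conductor-like model of acetonitrile no lower member can be named.

How often such an estimate holds was counted on some computed cases of the class; for further cases it may hold less often.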